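Start with the drawing, and look at what sits on each reacting atom: `O=C1CC[N+:2](=[CH2:7])[N-:6]1.Clc1cccc([C:3]#[CH:4])c1>>O=C1CC[N:2]2[CH2:7][CH:4]=[C:3](c3cccc(Cl)c3)[N:6]12`. On the left you have a five-membered ring. N2 carries the formal positive charge and is double-bonded to the methylene end, C7. Its neighbour N6 carries the formal negative charge and stands next to the ring carbonyl. In the other molecule, C3 bears the chlorophenyl ring, and C4 is the alkyne end that bears hydrogen.

The step drawn here, read from left to right, is a 1,3-dipolar cycloaddition of an azomethine imine to an alkyne.

What must change? Two new bonds form, C7-C4 and N6-C3, while C7-N2 drops to a single bond and C3-C4 drops from a triple to a double bond.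

How high should the climb be? The forecaster reasoned that delocalisation onto the ring carbonyl would make this dipole less reactive than a simple open-chain one, and it thought the alkyne lacked a strong activating substituent. And the energy of the whole step? The forecaster reasoned that two pi bonds would be traded for two new single bonds. It expected the lost amide-type delocalisation to offset part of that gain.

Now for the numbers. Unless the sentence names something else, read every energy as electronic energy at ωB97M-V/def2-TZVP on geometries from B3LYP-D3(BJ)/def2-SVP in the gas phase and every barrier as measured from the separated molecules.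

In the calculation, the climb to the saddle point comes out as an 8.8 kcal/mol barrier at ωB97M-V/def2-TZVP//B3LYP-D3(BJ)/def2-SVP in the gas phase, in electronic energy, above the separated molecules. The blind forecast of 20.0 kcal/mol for the barrier in electronic energy above the separated molecules at ωB97M-V/def2-TZVP//B3LYP-D3(BJ)/def2-SVP in the gas phase lies 11.2 kcal/mol over the calculated value.

What happens when you leave bare electronic energy behind? Zero-point energy brings you to a 9.5 kcal/mol barrier at ωB97M-V/def2-TZVP//B3LYP-D3(BJ)/def2-SVP in the gas phase, in electronic energy with zero-point energy, above the separated molecules. Enthalpy brings you to a 9.3 kcal/mol barrier at ωB97M-V/def2-TZVP//B3LYP-D3(BJ)/def2-SVP in the gas phase, in enthalpy, above the separated molecules.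

The free energy of activation is the gap in free energy between the saddle point and the starting molecules, at a chosen temperature and standard state. Here you read a 21.9 kcal/mol barrier at ωB97M-V/def2-TZVP//B3LYP-D3(BJ)/def2-SVP in the gas phase, in free energy (harmonic, 1 atm), above the separated molecules. The barrier, counted from the separated molecules, rises by 13.1 kcal/mol when free energy (harmonic, 1 atm) takes the place of electronic energy at B3LYP-D3(BJ)/def2-SVP in the gas phase. Swap the treatment of the low modes and you reach a 23.2 kcal/mol barrier at ωB97M-V/def2-TZVP//B3LYP-D3(BJ)/def2-SVP in the gas phase, in free energy (low modes after Grimme, 1 atm), above the separated molecules. Now change the standard state, and the harmonic treatment gives a 20.1 kcal/mol barrier at ωB97M-V/def2-TZVP//B3LYP-D3(BJ)/def2-SVP in the gas phase, in free energy (harmonic, 1 M), above the separated molecules. The Grimme treatment gives a 21.3 kcal/mol barrier at ωB97M-V/def2-TZVP//B3LYP-D3(BJ)/def2-SVP in the gas phase, in free energy (low modes after Grimme, 1 M), above the separated molecules.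

What do other levels give? Keep the structures and change only the method. One set of structures, the saddle point and the minima on both sides as optimised at B3LYP-D3(BJ)/def2-SVP, gives a barrier in electronic energy above the separated molecules in the gas phase of 3.0 kcal/mol at B3LYP-D3(BJ)/def2-SVP, 10.9 kcal/mol at B3LYP/6-31G(d), 7.7 kcal/mol at M06-2X/6-311+G(d,p), 10.2 kcal/mol at ωB97X-D/def2-TZVP and 8.8 kcal/mol at ωB97M-V/def2-TZVP. Set each against the geometry's own level. From B3LYP-D3(BJ)/def2-SVP to B3LYP/6-31G(d)//B3LYP-D3(BJ)/def2-SVP the barrier, counted from the separated molecules, rises by 7.9 kcal/mol; both barriers are in electronic energy in the gas phase. From B3LYP-D3(BJ)/def2-SVP to M06-2X/6-311+G(d,p)//B3LYP-D3(BJ)/def2-SVP the barrier, counted from the separated molecules, rises by 4.7 kcal/mol; both barriers are in electronic energy in the gas phase. From B3LYP-D3(BJ)/def2-SVP to ωB97X-D/def2-TZVP//B3LYP-D3(BJ)/def2-SVP the barrier, counted from the separated molecules, rises by 7.2 kcal/mol; both barriers are in electronic energy in the gas phase.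

Where does the step lead? The path shows a reaction energy of -49.6 kcal/mol at ωB97M-V/def2-TZVP//B3LYP-D3(BJ)/def2-SVP in the gas phase, in electronic energy, between the minima at the two ends of the path. The geometry's method shows a reaction energy of -49.0 kcal/mol at B3LYP-D3(BJ)/def2-SVP in the gas phase, in electronic energy, between the minima at the two ends of the path. The free molecules show a reaction energy of -58.2 kcal/mol at ωB97M-V/def2-TZVP//B3LYP-D3(BJ)/def2-SVP in the gas phase, in electronic energy, between the separate, relaxed molecules of the two sides. The blind forecast of -40.0 kcal/mol for the reaction energy in electronic energy between the separate, relaxed molecules of the two sides at ωB97M-V/def2-TZVP//B3LYP-D3(BJ)/def2-SVP in the gas phase lies 18.2 kcal/mol over the calculated value.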